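In `CC(C)O[C:3]1=[CH:6][C:1](C)(C)[S:9][CH:4]=[CH:2]1>>CC(C)O/[C:3]([CH:6]=[C:1](C)C)=[CH:2]/[CH:4]=[S:9]` the one bond to be broken is S9-C1, and every bond of the product joins atoms already bonded in the reactant. The step drawn here, read from left to right, is a six-electron ring opening of a 2H-thiopyran, in which the bond from sulfur to the saturated ring carbon breaks, to an open-chain thiocarbonyl compound with a cis middle double bond. The reactant is a six-membered ring of five carbons and one sulfur, in which S9 is bonded to C1 and C4. C1 is the saturated ring carbon and bears two methyl groups. The ring double bonds are C6-C3 and C2-C4, joined through C3-C2, a single bond as drawn. C3 bears an isopropoxy group, and C2, C4 and C6 each bear one hydrogen. The product is an open chain running S9, C4, C2, C3, C6, C1, with sulfur at one terminus and the two methyl groups on C1 at the other. S9-C4 rises to a double bond, which is the thiocarbonyl group of the product. C1-C6 rises to a double bond, and C3-C2 rises to a double bond. C6-C3 drops to a single bond, and C2-C4 drops to a single bond. In the reactant C1 has four neighbours, S9, C6 and the two methyl carbons; in the product it has three, all of them carbon. S9 has two neighbours in the reactant and one in the product, C4. The energies are electronic, in the gas phase; reaction energies are differences between the reactant and the product, each at its lowest located minimum; the geometries come from B3LYP-D3(BJ)/def2-SVP and stay the same at both levels. This step's reaction energy is 6.9 kcal/mol at B3LYP/def2-SVP and 9.6 kcal/mol at B3LYP-D3(BJ)/def2-SVP; that is a shift of +2.7 kcal/mol. Among the 290 steps counted for this class, the shift has a median of +2.7 kcal/mol, eight of ten from +1.4 kcal/mol to +4.0 kcal/mol; among those counted, this step lies inside that span. As to a further step of the class, the estimate of the reaction energy at B3LYP-D3(BJ)/def2-SVP is the value at B3LYP/def2-SVP plus 2.7 kcal/mol, with a margin of 1.3 kcal/mol, as far as that span reaches from the median; the margin tells how well the one level can stand in for the other in this class, not how accurate either is. On this step 6.9 kcal/mol plus 2.7 kcal/mol gives 9.6 kcal/mol, which is the value computed at B3LYP-D3(BJ)/def2-SVP to the tenth.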